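What the forecaster could see were the drawn structures, the list of bonds that change, and the level and medium of the calculation; what it could not see was any number. The structures are these. Propene, `C[CH:2]=[CH2:5]`, meets propanal, `O=C[CH2:7][CH3:1]`, and the products are `O=C[CH:7]=[CH2:1]` and `C[CH2:2][CH3:5]`. Two hydrogen atoms change hands. H7-C7 breaks at the carbon next to the carbonyl group, and H1-C1 breaks at the methyl carbon. On the alkene, C2-H7 forms and C5-H1 forms. C7-C1 rises to a double bond, and C2-C5 drops to a single bond. The six reacting atoms C7, H7, C2, C5, H1 and C1 make up a ring at the saddle point.

From this the forecaster reasoned toward a barrier. It reasoned that four strong bonds to hydrogen would be only partly broken or partly made in one event, so the cost should be large. The forecaster thought that the emerging conjugation with the carbonyl group would take something off that cost, but it expected no dramatic relief. On geometry, the forecaster held that the hydrogen next to the carbonyl group would be the more easily loosened one. Its transfer was expected to be the more advanced, so that C2-H7 should already be fairly short. The forecaster pictured the methyl hydrogen as the less advanced, so that H1-C1 would be less extended. The forecaster argued that saturating one alkene and unsaturating the aldehyde backbone should come close to cancelling in energy. With both hydrogens expected near the middle between their carbon atoms, it guessed a central transition state.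

Now the calculation, geometry before energy. At the saddle point it gives 1.27 Å for C2-H7 and 1.52 Å for C5-H1 and 1.53 Å for H7-C7 and 1.24 Å for H1-C1 at the transition state. Within each kind of bond, C2-H7 at the transition state, 1.27 Å, is shorter than C5-H1, 1.52 Å, and H7-C7 at the transition state, 1.53 Å, is longer than H1-C1, 1.24 Å. For what follows, the bond orders are of Wiberg's kind, in the IAO basis and the charges are IAO charges, at B3LYP-D3(BJ)/def2-SVP on the data set's geometries. For the transfer of H7 the calculation finds that H7-C7 has made 65% of its change in bond order at the transition state, and that C2-H7 has made 60% of its change in bond order. For H1 it finds that H1-C1 has made 35% of its change in bond order, and that C5-H1 has made 35% of its change in bond order. Between the two breaking bonds, at the transition state, H1-C1 is less advanced than H7-C7. Across the ring the calculation finds that the four forming and breaking bonds have made 49% of their change in bond order on average at the transition state, with a synchronicity of 0.81 at the transition state. The two carbon-carbon bonds of the ring appear as C7-C1 with a bond order of 1.25 at the transition state and C2-C5 with a bond order of 1.33.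

The energies need a convention: the level is B3LYP-D3/TZVP in the gas phase and the energies are given in electronic energy, unless something else is named; a barrier is counted from the separate reactants, each as the data set optimised it on its own. The energies are the RGD1 data set's own, at B3LYP-D3/TZVP; the set assigned the saddle point to this reaction with a trained classifier and reports no path followed from it at a DFT level; bond orders and charges are ours, at B3LYP-D3(BJ)/def2-SVP on the data set's geometries. For the forward direction the calculation gives a barrier of 41.7 kcal/mol in electronic energy at B3LYP-D3/TZVP in the gas phase (above the separate reactants, each as the data set optimised it on its own). For the balance of the two sides it gives a reaction energy of -1.4 kcal/mol in electronic energy at B3LYP-D3/TZVP in the gas phase (between the molecules of the two sides, each as the data set optimised it on its own). The back reaction has a reverse barrier of 43.2 kcal/mol in electronic energy at B3LYP-D3/TZVP in the gas phase (above the separate products, each as the data set optimised it on its own).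

The verdicts can now be set down item by item. On the height of the saddle point: the blind forecast of 50.0 kcal/mol for the barrier in electronic energy at B3LYP-D3/TZVP in the gas phase (above the separate reactants, each as the data set optimised it on its own) came out 8.3 kcal/mol too high. On the forming bond of the hydrogen from C7: the blind forecast of 1.45 Å for C2-H7 at the transition state came out 0.18 Å too long. On the breaking bond at the methyl carbon: the forecast of 1.38 Å for H1-C1 came out 0.14 Å too long, which counts as a hit. On the position of the saddle point between the two sides: the blind forecast that the transition state would be central holds: this is a central transition state.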